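`C=[C:2]1[O:7][C:6](=O)[C@@:5]1(C)c1ccccn1>>C=[C:2]=[C:5](C)c1ccccn1.O=[C:6]=[O:7]`

`C=[C:2]1[O:7][C:6](=O)[C@@:5]1(C)c1ccncc1>>C=[C:2]=[C:5](C)c1ccncc1.O=[C:6]=[O:7]`

Each of the two reactions drawn here, read from left to right, is a loss of carbon dioxide from a 4-alkylidene beta-lactone to an allene.

Single change between the two structures: how the pyridine ring is attached. In the 2-pyridyl member the ring carbon bonded to C5 stands right beside the ring nitrogen; in the 4-pyridyl member it stands opposite the ring nitrogen. The rest of the drawing is the same in both. Each reactant is built on a four-membered ring holding one oxygen. Going round it: C2, O7, C6, C5, back to C2. C2 carries an exocyclic methylene, C6 is the carbonyl carbon of the lactone, and C5 is a quaternary carbon with a methyl group and the pyridyl group. The varied group therefore sits directly on a reacting atom, C5, which gives up a ring bond. C5-C6 and O7-C2 break in both members. C5-C2 rises to a double bond, and C6-O7 rises to a double bond. The ring is gone at the end. C6 and O7 leave with the carbonyl oxygen as carbon dioxide. The other product is the allene: the methylene carbon at one end, C2 in the middle, and C5 at the other end, still bearing the methyl and pyridyl groups.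

Two barriers that lie 1.0 kcal/mol or less apart count as too close to call; both members' barriers are counted from the reactant at its lowest located minimum; the numbers compared are electronic energies in the gas phase; the energies at both levels rest on the geometries optimised at B3LYP-D3(BJ)/def2-SVP.

At M06-2X/def2-TZVP one finds a barrier of 52.2 kcal/mol for the 2-pyridyl member and of 50.5 kcal/mol for the 4-pyridyl member: the two lie 1.7 kcal/mol apart, and the 4-pyridyl member has the lower barrier.

At ωB97M-V/def2-TZVP the barrier is 51.4 kcal/mol for the 2-pyridyl member and 49.9 kcal/mol for the 4-pyridyl member, a gap of 1.5 kcal/mol with the 4-pyridyl member as the lower.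

Going from M06-2X/def2-TZVP to ωB97M-V/def2-TZVP, the barrier of the 2-pyridyl member moves by -0.8 kcal/mol, that of the 4-pyridyl member by -0.6 kcal/mol; the gap between the two, counted as the 4-pyridyl member's barrier less the 2-pyridyl member's, changes from -1.7 kcal/mol to -1.5 kcal/mol, by 0.2 kcal/mol.

For the 48 pairs counted in this class, which 48 reactions make up, 1.0 kcal/mol is the median size of a barrier's move and 0.2 kcal/mol that of a gap's; eight of ten gaps move by 0.3 kcal/mol or less; the order that is called at M06-2X/def2-TZVP, in 36 pairs, stands at ωB97M-V/def2-TZVP in 34, is turned round in none and is too close to call in 2; this pair is one of those counted.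

With a further pair of the class in view, what the gap is at M06-2X/def2-TZVP serves as the estimate at ωB97M-V/def2-TZVP, and 0.3 kcal/mol is what eight of ten keep within; a single barrier is another matter: its median move, 1.0 kcal/mol, is at least twice the gap's, 0.2 kcal/mol; these numbers are on the change of level alone, not on how true either level is.

Worked on this pair: a move of 0.2 kcal/mol, within the 0.3 kcal/mol that eight of ten keep; and the order stands: the lower barrier is the 4-pyridyl member's at M06-2X/def2-TZVP and at ωB97M-V/def2-TZVP.

How often such an estimate holds was counted on some computed cases of the class; for further cases it may hold less often.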